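`CCCC(=O)NC1=CC(=O)c2ccc([CH:1]=[O:5])nc2C1=O.[RuH2:4]<-1<-2(<-[C-]#[O+])<-[P](C(C)C)(CC[NH:3]1CC[P]2(C(C)C)C(C)C)C(C)C`

We begin with the organic partner: a quinone ring fused to a pyridine ring, with a butanoylamino group on the quinone ring and the aldehyde C1-O5 bound to the pyridine carbon next to the ring nitrogen. Its companion is a ruthenium complex, and the whole step on our board reads `CCCC(=O)NC1=CC(=O)c2ccc([CH:1]=[O:5])nc2C1=O.[RuH2:4]<-1<-2(<-[C-]#[O+])<-[P](C(C)C)(CC[NH:3]1CC[P]2(C(C)C)C(C)C)C(C)C>>CCCC(=O)NC1=CC(=O)c2ccc([CH2:1][O-:5])nc2C1=O.[RuH+:4]<-1<-2(<-[P](CC[NH:3]1CC[P]2(C(C)C)C(C)C)(C(C)C)C(C)C)<-[C-]#[O+]`.

The step is a hydride transfer from ruthenium to a carbonyl carbon, which gives an ion pair. As drawn, C1-H4 forms, and Ru4-H4 breaks. In the final drawing O5 carries a negative charge and Ru4 a positive one. Both energies and geometries were computed with OrbMol v2, which is a neural network potential.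

Now we look at the metal. The ligands of Ru4 at the start include carbon monoxide and an amine pincer with two diisopropylphosphino arms. Ru4 also holds a second hydride besides H4, and the amine nitrogen N3 is bonded to Ru4 and carries H3.

The drawing leaves us plenty to ask. Do the partners sit apart when the step begins? How far has H4 got between Ru4 and C1 at the top, and how bent is its path? Is the aldehyde still a carbonyl there? Does O5 already reach toward H3, and does the amine keep its hold on the metal? Does H4 lose all contact with Ru4 at the finish, and what becomes of H3? How much climbing does all this take, and does the step end downhill?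

We take the outset first. The two molecules lie together as a single complex at the start. Bond lengths at the start and the end are left out, as too few were checked.

Now we stand at the top and start with the travelling hydrogen. C1-H4 is 1.65 Å at the top, while Ru4-H4 is 1.75 Å at the top. The angle Ru4-H4-C1 is 141° at the top. Next we read the aldehyde and the amine. O5-C1 is 1.24 Å at the top, and Ru4-N3 is 2.18 Å at the top. O5···H3 reads 1.89 Å at the top, and N3-H3 reads 1.03 Å at the top. At the top the angle N3-H3-O5 comes to 153°.

Now we turn to the finish. At the end H4 still bridges to Ru4, though the drawing shows no bond. H3 stays on N3, and at the end it holds O5 in an ion pair, and its own move was not followed.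

Last come the energies. OrbMol v2 aims to copy ωB97M-V/def2-TZVPD; a small network trained at this level on like steps corrected its electronic energies. Zero-point energy is not part of the electronic energies, while a hydrogen moves in this step. Barriers count from the first minimum, as gas-phase electronic energy. Our path passes through a saddle point 2.3 kcal/mol above the start. Just one starting arrangement and conformer of the partners was followed. From the finish we then face a barrier of 6.2 kcal/mol for the way back. Counted from the start, the final form is 3.9 kcal/mol lower. One barrier of the step, forward or back, is near the method's error.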